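`C[C:9](=[CH2:7])[CH-:8][N+:2](c1ccc(Cl)cc1)=[CH2:1]>>C[C:9]1=[CH:8][N:2](c2ccc(Cl)cc2)[CH2:1][CH2:7]1`

`C[C:9](=[CH2:7])[CH-:8][N+:2](c1ccc(C#N)cc1)=[CH2:1]>>C[C:9]1=[CH:8][N:2](c2ccc(C#N)cc2)[CH2:1][CH2:7]1`

The pair shown is made of two reactions of a single class: each time, from left to right as drawn, a 1,5-electrocyclisation of a C-vinyl azomethine ylide.

The two members differ in a single group on N2: the 4-chlorophenyl member carries a 4-chlorophenyl ring there, the 4-cyanophenyl member a 4-cyanophenyl ring. On the left-hand side of each reaction stands an open chain of C7, C9, C8, N2 and C1. C7 is a methylene end double-bonded to C9, which also bears a methyl group. C9 is singly bonded to C8, a carbon with one hydrogen and a formal negative charge. C8 is bonded to N2, which has a formal positive charge and a double bond to the methylene end C1. On the right-hand side stands a neutral five-membered ring of N2, C1, C7, C9 and C8. In both members the right-hand side has one bond that the left-hand side lacks: C1-C7 forms and closes the ring. C8-C9 rises to a double bond, N2-C1 drops to a single bond, and C9-C7 drops to a single bond. The formal charges on C8 and N2 are gone. The changed group stands on N2 on both sides, and N2 is an atom whose bonds change. Within that group, the chlorine atom or the cyano group stands on the ring carbon opposite the one bound to N2, further off from the atoms whose bonds change.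

The four numbers rest on the structures optimised at B3LYP-D3(BJ)/def2-SVP; lower means further towards the negative; at 1.0 kcal/mol or less apart, two reaction energies are too close to call; neither the kind of energy nor the medium changes: each number is an electronic reaction energy in the gas phase; either member's reaction energy is a difference between the reactant and the product, each at its lowest located minimum: right-hand side less left-hand side.

The reaction energies at B3LYP/def2-SVP are -46.2 kcal/mol (the 4-chlorophenyl member) and -49.8 kcal/mol (the 4-cyanophenyl member): the 4-cyanophenyl member is lower in reaction energy by 3.6 kcal/mol.

At B3LYP-D3(BJ)/def2-SVP the 4-chlorophenyl member shows a reaction energy of -45.9 kcal/mol, the 4-cyanophenyl member one of -49.7 kcal/mol: a difference of 3.8 kcal/mol, and the 4-cyanophenyl member lies lower.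

The difference, the 4-cyanophenyl member's reaction energy less the 4-chlorophenyl member's, is what a formal exchange would cost or give: the 4-cyanophenyl member's reaction forwards together with the 4-chlorophenyl member's backwards.

On going from B3LYP/def2-SVP to B3LYP-D3(BJ)/def2-SVP the reaction energy of the 4-chlorophenyl member shifts by +0.3 kcal/mol, the one of the 4-cyanophenyl member by +0.1 kcal/mol: the difference goes from -3.6 kcal/mol to -3.8 kcal/mol, a change of 0.2 kcal/mol.

For 154 counted pairs from 112 reactions of the class, a reaction energy shifts by 0.6 kcal/mol in the median, a difference by 0.2 kcal/mol (sizes only); eight in ten differences change by 0.8 kcal/mol at most; 129 pairs can be ranked at B3LYP/def2-SVP, and at B3LYP-D3(BJ)/def2-SVP the ranking is unchanged in 126, reversed in none and lost, as too close, in 3; this pair is one of the pairs counted for the class.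

For one more pair from the class, take the difference at B3LYP-D3(BJ)/def2-SVP to be its value at B3LYP/def2-SVP: within 0.8 kcal/mol of that value eight times out of ten; the lower member stays the lower in 126 of 129 pairs that can be ranked; for a single reaction energy the median shift is 0.6 kcal/mol: at least twice a difference's 0.2 kcal/mol; the accuracy of either level is not what these counts test.

Carried over unchanged, this pair's difference would be off by 0.2 kcal/mol, within the 0.8 kcal/mol allowed; at B3LYP/def2-SVP as at B3LYP-D3(BJ)/def2-SVP, the lower reaction energy belongs to the 4-cyanophenyl member.

How often such an estimate holds was counted on some computed cases of the class; for further cases it may hold less often.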